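Which bonds does the step below make and lose, between which labelled atoms, and what is its reaction energy? The step as drawn is `O=c1o[cH:7][cH:1][cH:2][cH:6]1.C/[CH:3]=[CH:9]\CO>>C[C@@H:3]1[C@H:7]2OC(=O)[C@H:6]([CH:2]=[CH:1]2)[C@@H:9]1CO`.

As drawn, from left to right, this step is a Diels-Alder reaction of a 2-pyrone with an alkene.

On the left stand two molecules. In the pyrone, C7 carries the ring oxygen and C6 carries the carbon of the ring's carbonyl group; these two carbons are the ends of the chain C7, C1, C2, C6, with double bonds drawn at C1-C7 and C6-C2. In the alkene, C3 carries a methyl group and C9 a hydroxymethyl group, and the two groups are drawn on one side of the double bond C9-C3. On the right stands one molecule, a bicyclic lactone. Two bonds form. C6-C9 forms between the ring carbon beside the carbonyl group and the carbon bearing the hydroxymethyl group; C7-C3 forms between the ring carbon beside the oxygen and the carbon bearing the methyl group. C6-C2 drops to a single bond, C1-C7 drops to a single bond, and C9-C3 drops to a single bond. C2-C1 rises to a double bond. C7 and C6 are now bridgeheads, spanned by three two-atom bridges: the oxygen and carbonyl carbon of the ester, then C1 and C2, then C3 and C9. The product is drawn with a defined configuration at each of C3, C7, C6 and C9.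

A single level serves throughout, B3LYP-D3(BJ)/def2-SVP in the gas phase, for geometries and harmonic frequencies too; for both reaction energies the reactant side's energy is taken off the product side's: a difference between the separate, relaxed molecules of the two sides; throughout this class two molecules become one. The electronic reaction energy of this step, -25.9 kcal/mol, becomes -21.1 kcal/mol with zero-point energy: the correction amounts to +4.8 kcal/mol. Joining two molecules into one turns part of their free motion into vibrations; each vibration holds zero-point energy even at absolute zero, and the product side carries more of that energy. Whatever the class, over 22,029 computed steps in which two molecules become one, the largest with 28 non-hydrogen atoms, +4.5 kcal/mol is the median correction, and from +3.4 kcal/mol to +5.6 kcal/mol lie four in five; a step of an unknown class can go by this: add 4.5 kcal/mol to its electronic reaction energy, give or take 1.1 kcal/mol. That count is mostly of cycloadditions, though, and a whole class of any kind can lie outside its margin. Within the class, over 317 counted steps, the correction has its median at +4.5 kcal/mol; +4.1 kcal/mol to +4.9 kcal/mol holds four of five; this step's own correction lies inside that range. The finer rule puts the reaction energy with zero-point energy of a further step of the class at its electronic reaction energy plus 4.5 kcal/mol, margin 0.4 kcal/mol (how far that range reaches from its median); it is the correction's spread that the margin measures: how accurate the reaction energy is at this level is another matter. For this step the count of molecules alone leads to -21.4 kcal/mol, the calculation to -21.1 kcal/mol: a gap of 0.3 kcal/mol, inside the count's margin of 1.1 kcal/mol. The class's rule yields -25.9 kcal/mol plus 4.5 kcal/mol, that is -21.4 kcal/mol, and leaves 0.3 kcal/mol to the computed -21.1 kcal/mol: inside the class's margin of 0.4 kcal/mol; on this step neither rule is the closer.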